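`FC(F)(F)[C:8](=[CH2:1])[N-:9][N+:5]#[C:6]c1ccc(Br)cc1`

C6 carries a bromophenyl ring, C8 carries the trifluoromethyl group, and C1 is a methylene end joined to C8. N9 sits on C8 and holds the formal minus charge; it is bonded to N5, which holds the formal plus charge and is triple-bonded to C6. The step, left to right: `FC(F)(F)[C:8](=[CH2:1])[N-:9][N+:5]#[C:6]c1ccc(Br)cc1>>FC(F)(F)[C:8]1=[N:9][N:5]=[C:6](c2ccc(Br)cc2)[CH2:1]1`. C6-C1 is the new bond. The product as drawn holds a five-membered ring. In the same step C8-C1 drops to a single bond and N9-C8 rises to a double bond, while C6-N5 is drawn triple on the left and double on the right.

As drawn, from left to right, this step is a 1,5-electrocyclisation of an N-vinyl nitrile imine.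

Note for later: the saddle point and the minima on both sides were optimised at B3LYP-D3(BJ)/def2-SVP, and every other level below is a single point on those geometries. Two things are open. How high is the barrier to closing this ring, and what does the reaction energy come to? And how far do those two numbers differ from level to level on these same structures?

The setting, unless another is named: electronic energy, B3LYP-D3(BJ)/def2-SVP, the gas phase, with a barrier measured from the reactant at its lowest located minimum. Ring closure meets a barrier that comes to 19.3 kcal/mol in electronic energy above the reactant at its lowest located minimum at B3LYP-D3(BJ)/def2-SVP in the gas phase. For the whole step the calculation has a -36.7 kcal/mol reaction energy in electronic energy between the reactant and the product, each at its lowest located minimum at B3LYP-D3(BJ)/def2-SVP in the gas phase.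

Now the other levels, one functional after another, and within each one basis set after another. The first single point has a barrier that comes to 17.6 kcal/mol in electronic energy above the reactant at its lowest located minimum at B3LYP-D3(BJ)/def2-TZVP//B3LYP-D3(BJ)/def2-SVP in the gas phase. The same structures also give a -37.5 kcal/mol reaction energy in electronic energy between the reactant and the product, each at its lowest located minimum at B3LYP-D3(BJ)/def2-TZVP//B3LYP-D3(BJ)/def2-SVP in the gas phase. Going from B3LYP-D3(BJ)/def2-SVP to B3LYP-D3(BJ)/def2-TZVP//B3LYP-D3(BJ)/def2-SVP, in electronic energy in the gas phase, lowers the barrier, counted from the reactant at its lowest located minimum, by 1.7 kcal/mol.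

A second single point shows a barrier that comes to 18.4 kcal/mol in electronic energy above the reactant at its lowest located minimum at B3LYP/6-31G(d)//B3LYP-D3(BJ)/def2-SVP in the gas phase. Its reaction energy entry is a -39.4 kcal/mol reaction energy in electronic energy between the reactant and the product, each at its lowest located minimum at B3LYP/6-31G(d)//B3LYP-D3(BJ)/def2-SVP in the gas phase. Going from B3LYP-D3(BJ)/def2-SVP to B3LYP/6-31G(d)//B3LYP-D3(BJ)/def2-SVP, in electronic energy in the gas phase, moves the barrier, counted from the reactant at its lowest located minimum, by 0.9 kcal/mol: the two values count as about the same.

Now a different functional, with two basis sets. The first of that pair has a barrier that comes to 19.0 kcal/mol in electronic energy above the reactant at its lowest located minimum at M06-2X/6-31G(d)//B3LYP-D3(BJ)/def2-SVP in the gas phase. Beside it stands a -45.3 kcal/mol reaction energy in electronic energy between the reactant and the product, each at its lowest located minimum at M06-2X/6-31G(d)//B3LYP-D3(BJ)/def2-SVP in the gas phase. Going from B3LYP-D3(BJ)/def2-SVP to M06-2X/6-31G(d)//B3LYP-D3(BJ)/def2-SVP, in electronic energy in the gas phase, moves the barrier, counted from the reactant at its lowest located minimum, by 0.3 kcal/mol: the two values count as about the same.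

The second of the pair has a barrier that comes to 20.0 kcal/mol in electronic energy above the reactant at its lowest located minimum at M06-2X/def2-TZVP//B3LYP-D3(BJ)/def2-SVP in the gas phase. For the full step it has a -41.9 kcal/mol reaction energy in electronic energy between the reactant and the product, each at its lowest located minimum at M06-2X/def2-TZVP//B3LYP-D3(BJ)/def2-SVP in the gas phase. Going from B3LYP-D3(BJ)/def2-SVP to M06-2X/def2-TZVP//B3LYP-D3(BJ)/def2-SVP, in electronic energy in the gas phase, moves the barrier, counted from the reactant at its lowest located minimum, by 0.7 kcal/mol: the two values count as about the same.

One more functional remains. This final single point has a barrier that comes to 16.9 kcal/mol in electronic energy above the reactant at its lowest located minimum at ωB97X-D/def2-TZVP//B3LYP-D3(BJ)/def2-SVP in the gas phase. Its entry for the full step is a -46.1 kcal/mol reaction energy in electronic energy between the reactant and the product, each at its lowest located minimum at ωB97X-D/def2-TZVP//B3LYP-D3(BJ)/def2-SVP in the gas phase. Going from B3LYP-D3(BJ)/def2-SVP to ωB97X-D/def2-TZVP//B3LYP-D3(BJ)/def2-SVP, in electronic energy in the gas phase, lowers the barrier, counted from the reactant at its lowest located minimum, by 2.4 kcal/mol.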